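`CC(c1c2cc(ccc2[nH]c1)Oc1c(cc(cc1[CH:6]=[CH2:5])NC(=O)C(OCC)=O)C=C)C.C[C:8](C)C`

Begin with the bonds, C5-C8 and C5-C6, in the reaction as drawn: `CC(c1c2cc(ccc2[nH]c1)Oc1c(cc(cc1[CH:6]=[CH2:5])NC(=O)C(OCC)=O)C=C)C.C[C:8](C)C>>C=Cc1c(Oc2cc3c(c[nH]c3cc2)C(C)C)c([CH:6][CH2:5][C:8](C)(C)C)cc(NC(C(OCC)=O)=O)c1`. You can read two changes off it. C5-C8 is the new bond, and it joins C5, the methylene carbon of the substrate, to C8, the radical carbon of the tert-butyl radical. C5-C6, double in the substrate, drops to a single bond. Does any bond break? None does. The step is an attack of a carbon radical on the methylene carbon of a vinyl arene.

What sits on the reacting atoms? C8 carries three methyl groups. C5 carries two hydrogens. C6 carries one hydrogen and is bonded to the arene, and the neighbouring ring carbon holds the ether oxygen, which links the arene to the second ring system. On the other side of that oxygen stands a second vinyl group, drawn unchanged in the product. In the product, C6 bears the unpaired electron.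

So you have two open questions. How close does C8 come to C5 at the transition state, and how much has C5-C6 stretched there? The computed structure shows C5-C8 measuring 2.37 Å at the saddle, with a C5-C6 separation of 1.35 Å at the saddle point. Now lay the outer pictures beside this one, with C5-C6 of length 1.33 Å at the start of the path and C5-C6 measuring 1.49 Å at the end of the path. The other bond shows a C5-C8 length of 1.55 Å at the end of the path.

What does all this cost? Both geometries and energies stem from OrbMol v2, a neural network potential. Now the energy: barriers start from the partners' complex, as gas-phase electronic energy. How high is the transition state? You are looking at a 5.5 kcal/mol barrier. And where does the step finish? The computation finds a reaction energy of -28.0 kcal/mol, from the first minimum to the last. A single arrangement and conformer of the partners was followed, and a lower one is not ruled out. The potential was built to copy ωB97M-V in def2-TZVPD.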